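Look first at `[H]/N=[CH:3]/[NH:5]C(C)=O`. C3 carries the hydrogen H3, is doubly bonded to a nitrogen that bears its own hydrogen, and is singly bonded to N5. N5 carries the hydrogen H5 and an acetyl group, whose carbonyl carbon holds an oxygen and a methyl group. So C3 and N5 are neighbours, and each of them holds one of the two named hydrogens.

What does the step do with these atoms? As drawn, the reaction is `[H]/N=[CH:3]/[NH:5]C(C)=O>>CC(=O)[N:5]=[C:3]=N.[H][H]`. H5-H3 forms, while C3-H3 and N5-H5 break, so two bonds break and one forms. N5-C3 rises to a double bond. The acetyl group stays on N5, and the other nitrogen keeps its hydrogen. At the transition state the reacting atoms form a ring of four atoms.

What might one foresee from the structures alone? The forecaster reasoned that this loss of two hydrogens would be costly because H3 should leave as something hydride-like and H5 as something proton-like. It reasoned that the geometry would force the two hydrogens to meet at an awkward angle with poor overlap. The acetyl group on N5 should make H5 more acidic and should steady the lone pair that goes into the new double bond. The forecaster judged that such help would soften the cost of the four-membered arrangement but would leave most of it in place. The forecaster guessed a figure for the barrier on this reasoning.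

What sequence and what shape of path would follow from that? The forecaster expected N5-H5 to lengthen first because it judged that bond the more polar and, mistakenly, the more easily stretched; an amide N-H bond is in fact stiffer than a C-H bond. H5 should then drift toward H3 before the supposedly stiffer C3-H3 bond gives way. The transition state should lie late because a product that costs energy to form should push the saddle toward it. The hydrogen-hydrogen distance should already be short there, and the carbon-nitrogen bond should be largely shortened. The forecaster expected a path in one stage, with a single continuous descent from the transition state and no intermediate plateau.

Now to the calculation, and first to how its numbers are meant. The level is B3LYP-D3(BJ)/def2-SVP in the gas phase and the energies are given in electronic energy, unless something else is named; a barrier is counted from the minimum at the reactant end of the path. The bond orders are of Wiberg's kind, in the IAO basis and the charges are IAO charges.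

Where does the transition state lie? In the calculation, the transition state comes at 47% of the stretch of the path in which the bonds change. The thing to look at there is the set of three bonds around the two hydrogens. At 47% of the stretch of the path in which the bonds change the electronic energy at B3LYP-D3(BJ)/def2-SVP in the gas phase is 88.5 kcal/mol above the minimum at the reactant end of the path, with H5-H3 at 1.01 Å (bond order 0.36), C3-H3 at 1.55 Å (0.36), N5-H5 at 1.38 Å (0.33). The blind forecast that the transition state would be late does not hold: judged by how far the bond changes have come, the transition state is central.

How high is this point? The climb to it comes out as an 88.5 kcal/mol barrier in electronic energy above the minimum at the reactant end of the path at B3LYP-D3(BJ)/def2-SVP in the gas phase. Right beside it stands a 92.6 kcal/mol barrier in electronic energy above the minimum at the reactant end of the path at ωB97M-V/def2-TZVP//B3LYP-D3(BJ)/def2-SVP in the gas phase. For the height of the step, the blind forecast of 85.0 kcal/mol for the barrier in electronic energy above the minimum at the reactant end of the path at B3LYP-D3(BJ)/def2-SVP in the gas phase was 3.5 kcal/mol too low.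

Do the bonds change together or one after the other? The place to look is the point at which each bond has gone through the middle of its change. N5-H5 reaches half of its change at 39% of the stretch of the path in which the bonds change, C3-H3 reaches half of its change at 40% of that stretch, and H5-H3 reaches half of its change at 55% of that stretch. The blind forecast that N5-H5 would change before H5-H3 along the path has the numbers leaning in its favour: they put N5-H5 ahead, though not by enough on every measure for a firm call.

What do the same three bonds look like once the energy has passed its maximum? The next point to inspect lies well past the saddle, with the two hydrogens still in view. At 72% of the stretch of the path in which the bonds change the electronic energy at B3LYP-D3(BJ)/def2-SVP in the gas phase is 74.8 kcal/mol above the minimum at the reactant end of the path, with H5-H3 at 0.80 Å (bond order 0.72), C3-H3 at 1.74 Å (0.10), N5-H5 at 1.63 Å (0.07).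

The point at 72% of that stretch is not the path's end: its energy stands 46.1 kcal/mol above the minimum at the product end of the path. The calculation gives a reaction energy in electronic energy between the minima at the two ends of the path at B3LYP-D3(BJ)/def2-SVP in the gas phase that comes to 28.7 kcal/mol.

How many stages does the path run in? The blind forecast that the path would run in one stage holds: along the path the bonds change in one stage.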